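`C[SiH:5](C)[O:2]/[CH:1]=[CH:8]\[CH:9]=[N:6]\c1ccncc1>>C[SiH:5](C)[N:6](c1ccncc1)/[CH:9]=[CH:8]\[CH:1]=[O:2]`

`C[SiH:5](C)[O:2]/[CH:1]=[CH:8]\[CH:9]=[N:6]\c1ccccc1>>C[SiH:5](C)[N:6](c1ccccc1)/[CH:9]=[CH:8]\[CH:1]=[O:2]`

As drawn, from left to right, either reaction is a 1,5-shift of a silyl group from oxygen to nitrogen.

What stays the same in both reactions is the open chain and the silyl group that travels along it. Each reactant carries a dimethylsilyl group, its silicon Si5 bearing two methyl groups and one hydrogen, and Si5 is bonded to O2. O2 sits on C1, C1 is double-bonded to C8, C8 is bonded to C9, and C9 is double-bonded to the imine nitrogen N6. In the 4-pyridyl member and the phenyl member alike, the N6-Si5 bond forms and the O2-Si5 bond breaks, in the same step. Along the chain, C1-O2 rises to a double bond, C8-C1 drops to a single bond, C9-C8 rises to a double bond, and N6-C9 drops to a single bond. The one group that is changed is the ring on N6, the atom at which the new bond to silicon forms: a 4-pyridyl ring in the 4-pyridyl member, a phenyl ring in the phenyl member. The two rings differ at the position opposite their point of attachment, which holds a ring nitrogen in the 4-pyridyl ring and a carbon with its hydrogen in the phenyl ring. Each product has the dimethylsilyl group on N6, and its chain ends at C1 in an aldehyde, with O2 as the carbonyl oxygen.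

Every barrier below is an electronic energy in the gas phase; the zero of both barriers is the reactant at its lowest located minimum; no structure is optimised anew for either level: the geometries are those of B3LYP-D3(BJ)/def2-SVP; which barrier is the lower is said only for gaps over 1.0 kcal/mol. At M06-2X/def2-TZVP one finds a barrier of 9.4 kcal/mol for the 4-pyridyl member and of 8.3 kcal/mol for the phenyl member; between the two lies a gap of 1.1 kcal/mol, the phenyl member being the lower. For the 4-pyridyl member the barrier at ωB97M-V/def2-TZVP is 7.6 kcal/mol, for the phenyl member it is 6.5 kcal/mol: the two lie 1.1 kcal/mol apart, and the phenyl member has the lower barrier. Between M06-2X/def2-TZVP and ωB97M-V/def2-TZVP the two barriers move by -1.8 kcal/mol (the 4-pyridyl member) and -1.8 kcal/mol (the phenyl member): taken as the phenyl member's barrier less the 4-pyridyl member's, the gap is -1.1 kcal/mol before the change and after, the same to the tenth. For the 72 pairs counted in this class, which 62 reactions make up, 1.3 kcal/mol is the median size of a barrier's move and 0.4 kcal/mol that of a gap's; eight of ten gaps move by 0.7 kcal/mol or less; counted over the 51 pairs whose gap is called at M06-2X/def2-TZVP: the same order at ωB97M-V/def2-TZVP in 50, the other order in none, too close to call in 1; this pair is one of those counted. When a further pair of the class is taken up, the gap at ωB97M-V/def2-TZVP is estimated as the gap at M06-2X/def2-TZVP, plus or minus 0.7 kcal/mol in eight cases of ten; a barrier by itself moves by 1.3 kcal/mol in the median, at least twice as far as a gap (0.4 kcal/mol); how true either level is lies outside these numbers. Worked on this pair: a move of 0.0 kcal/mol, within the allowance of 0.7 kcal/mol; the pair's order holds: the phenyl member has the lower barrier at M06-2X/def2-TZVP and at ωB97M-V/def2-TZVP.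

How often such an estimate holds was counted on some computed cases of the class; for further cases it may hold less often.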